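At the reactant end nothing has happened yet, and all there is to read are two separate molecules. One is `CC[N+:9](=[CH2:1])[O-:3]`, in which C1 is a methylene end doubly bonded to a positively charged N9, and N9 also carries the negatively charged O3 and an ethyl group. The other is `N#CC[CH:6]=[CH2:7]`, a terminal alkene: C7 is the unsubstituted methylene end, and C6 bears the methylene group that holds the cyano group. The product is `CC[N:9]1[CH2:1][CH2:7][C@@H:6](CC#N)[O:3]1`, a saturated ring of five atoms in which nitrogen and oxygen are neighbours.

Comparing the drawings tells which bonds have to change. C1-C7 forms and O3-C6 forms, so the three-atom unit C1, N9, O3 is joined at its two ends to the two alkene carbons. C1-N9 drops to a single bond, and C7-C6 drops to a single bond as well. The formal charges on N9 and O3 are gone in the product. The oxygen ends up on the substituted carbon C6, which becomes a stereocentre, and the cyano group takes no part in any of this. In the calculation the reacting atoms form a ring of five atoms at the transition state, and the arrangement is endo.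

What remains open can be put as questions. Does the ring close in a single passage, or is there a stop on the way? Where on the path does the transition state lie? How long are the two new bonds there? And how high is the climb?

Two conventions are needed for following the path. For the energies, energies are given in electronic energy at B3LYP-D3(BJ)/def2-SVP in the gas phase, unless something else is named, and a barrier is counted from the complex of the two partners. For the bonding, bond orders are Wiberg bond orders in the IAO basis and charges are IAO charges.

On the question of a stop on the way, the path runs in one stage.

Now to the start of the stretch, where the things to look at are the two gaps, methylene carbon to methylene carbon and oxygen to substituted carbon. The computed path shows that at 3% of the stretch of the path in which the bonds change the electronic energy at B3LYP-D3(BJ)/def2-SVP in the gas phase is 4.5 kcal/mol above the complex of the two partners, with C1-C7 at 2.78 Å (bond order 0.05), O3-C6 at 2.58 Å (0.06).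

The next place to look is the top of the profile, with the same two distances and their bond orders in view. There, at 51% of that stretch the energy is 15.2 kcal/mol, with C1-C7 at 2.14 Å (bond order 0.42), O3-C6 at 2.13 Å (0.34). This point is the saddle point itself: the transition state lies at 51% of the stretch of the path in which the bonds change. How does that read in terms of bond making? Judged by how far the bond changes have come, the transition state is early.

For each new bond there is also a mark of its own on the path. On the carbon side, C1-C7 is half changed at 55% of the stretch of the path in which the bonds change. On the oxygen side, O3-C6 is half changed at 61% of that stretch.

That leaves the height of the climb, the figure a chemist planning this ring closure asks for in the end. The path's own geometry level yields a 15.2 kcal/mol barrier in electronic energy above the complex of the two partners at B3LYP-D3(BJ)/def2-SVP in the gas phase. A second energy evaluation on the same geometries comes out as an 18.8 kcal/mol barrier in electronic energy above the complex of the two partners at ωB97M-V/def2-TZVP//B3LYP-D3(BJ)/def2-SVP in the gas phase.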